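The forecaster could see the two structures, the bonds that change, the level and the medium; it could see no number of the calculation. The structures come first, since everything else has to be read from them: `O=C[C:4]([CH:1]=[CH2:2])=[CH2:9].Fc1c(F)c(F)c(C[CH:3]=[O:8])c(F)c1F>>O=C[C:4]1=[CH:1][CH2:2][O:8][C@H:3](Cc2c(F)c(F)c(F)c(F)c2F)[CH2:9]1`. As drawn, from left to right, this step is a hetero-Diels-Alder reaction of a diene with a heterodienophile. Partner A is `[CH2:2]=[CH:1][C:4](=[CH2:9])C=O`, which bears C1, C2, C4 and C9, and partner B is `[O:8]=[CH:3]Cc1c(F)c(F)c(F)c(F)c1F`, which bears C3 and O8.

What can be read off the drawing? In partner A, C4 carries the formyl group, the vinyl arm C1-C2 and the methylene end C9. In partner B, C3 is the carbon of an aldehyde carbonyl, with O8 as its oxygen, and C3 also carries a methylene group that leads to a pentafluorophenyl ring. Two bonds must form, C9-C3 and C2-O8, and they close a six-membered ring. In the drawn product, C4-C1 rises to a double bond. C9-C4 drops to a single bond, C1-C2 drops to a single bond and C3-O8 drops to a single bond.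

From this much, the forecaster reasoned that the pairing would be poorly matched. It expected the formyl group on C4 to pull density out of the diene. The forecaster thought an aldehyde carbonyl would be a reluctant partner without activation. The forecaster reasoned that the barrier would have to pay for this poor match and for the strength of the carbon-oxygen double bond. It reasoned that the electrophilic carbon C3 would be engaged by C9 first and that the oxygen end would lag. The forecaster pictured a transition state roughly midway along the path.

What has to be established before any of this can be tested? There must be a saddle point that joins the two sides. The calculation locates one with a single imaginary frequency of 548i cm-1, and the path has a single stage.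

Next, a yardstick is needed for the new bonds, since a distance at the saddle point means little alone. The finished ring has a C9-C3 distance of 1.53 Å at the product end of the path and a C2-O8 distance of 1.41 Å.

How close have the atoms come at the saddle point? The optimised structure has a C9-C3 distance of 2.07 Å at the transition state. The forecast of 2.05 Å for C9-C3 turned out 0.02 Å too short, which counts as a hit.

The other new bond needs the same check. Here the optimised structure has a C2-O8 distance of 2.04 Å. The forecast of 2.40 Å for C2-O8 turned out 0.36 Å too long.

Which motions carry the molecules across the saddle point? In the computed vibration, C9-C3 makes up 59% of the stretching of the two forming bonds in the imaginary mode, and C2-O8 makes up 41% of the stretching of the two forming bonds in the imaginary mode.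

Distances alone leave open how much bonding exists, so a second measure is wanted. Here, by bond order is meant the Wiberg bond order in the IAO basis, by charge the IAO charge, at B3LYP-D3(BJ)/def2-SVP. The diene frame has a C4-C1 bond order of 1.36 at the transition state, a C9-C4 bond order of 1.37 and a C1-C2 bond order of 1.48. The carbonyl of partner B has a C3-O8 bond order of 1.45.

And the new bonds, counted from one end of the path to the other? C9-C3 has made 45% of its change in bond order, and C2-O8 has made 36% of its change in bond order. The two forming bonds have made 40% of their change in bond order on average. The blind forecast that the transition state would be central holds: the transition state is central.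

Does charge pass between the partners on the way up? Partner A has given up 0.14 e of charge at the transition state, and partner B has taken up 0.14 e of charge at the transition state. Which pair of frontier orbitals lies closest across the two partners? The gap from the HOMO of partner B to the LUMO of partner A at B3LYP-D3(BJ)/def2-SVP, 5.1 eV, is smaller than the gap from the HOMO of partner A to the LUMO of partner B at B3LYP-D3(BJ)/def2-SVP, 5.5 eV.

That leaves the energy, and its terms have to be fixed before any value means anything. The setting, unless another is named: electronic energy, M06-2X/def2-TZVP//B3LYP-D3(BJ)/def2-SVP, the gas phase, with a barrier measured from the separated molecules.

What separates the two ends of the step? The calculation puts a reaction energy of -33.6 kcal/mol between the separate, relaxed molecules of the two sides, in electronic energy at M06-2X/def2-TZVP//B3LYP-D3(BJ)/def2-SVP in the gas phase between them.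

Does a surrounding medium change the picture? Going from the gas phase to a conductor-like polarizable continuum model of toluene at B3LYP-D3(BJ)/def2-SVP, in electronic energy, raises the barrier, counted from the separated molecules, by 1.2 kcal/mol. For the other medium, going from the gas phase to the SMD (solvation model based on density) continuum model of acetonitrile at B3LYP-D3(BJ)/def2-SVP, in electronic energy, raises the barrier, counted from the separated molecules, by 1.7 kcal/mol.

How high is the climb, then, and how much does the answer vary with the method?

Level after level on the same structures (the saddle point and the minima on both sides, from B3LYP-D3(BJ)/def2-SVP), the barrier in electronic energy above the separated molecules in the gas phase reads 16.0 kcal/mol at B3LYP-D3(BJ)/def2-SVP, 26.0 kcal/mol at B3LYP/6-31G(d), 15.0 kcal/mol at B3LYP-D3(BJ)/6-31G(d), 23.0 kcal/mol at ωB97M-V/def2-TZVP and 22.8 kcal/mol at M06-2X/def2-TZVP. The blind forecast of 30.0 kcal/mol for the barrier in electronic energy above the separated molecules at M06-2X/def2-TZVP//B3LYP-D3(BJ)/def2-SVP in the gas phase turned out 7.2 kcal/mol too high.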